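`C[c:1]1[n:8][n:5][cH:4][n:2][n:9]1.CS[C:6](C)=[CH2:7]>>CS[C@:6]1(C)[C@@H:4]2[N:5]=[N:8][C@@:1](C)([N:9]=[N:2]2)[CH2:7]1`

`C[c:1]1[n:8][n:5][cH:4][n:2][n:9]1.C[C:6](C)=[CH2:7]>>C[C@:1]12[N:8]=[N:5][C@H:4]([N:2]=[N:9]1)[C:6](C)(C)[CH2:7]2`

As drawn, from left to right, either reaction is a Diels-Alder reaction of an azine with an alkene or allene.

One group separates the two: C6 of the alkene carries a methylthio group, joined through sulfur, in the methylthio member and a methyl group in the methyl member. The rest of the two drawings is identical. C6 also bears a methyl group in both, and C7, its partner in the double bond, is a methylene end. The other molecule is a tetrazine, a six-membered ring of four nitrogens and two carbons. C1 bears a methyl group and C4 a hydrogen, with N8 and N5 on one side of the ring between them and N9 and N2 on the other. In both reactions the alkene adds across this ring: C1-C7 forms, C4-C6 forms, and as drawn no bond breaks. C7-C6 drops to a single bond, C1-N8, C1-N9, N2-C4 and N5-C4 drop to single bonds, and N8-N5 and N9-N2 rise to double bonds. The changed group stands directly on C6, one of the two alkene carbons that take a new bond. Each product is a bridged bicycle: C1 and C4 are the bridgeheads, joined by three bridges, N8-N5, N9-N2 and C7-C6.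

The energies at both levels rest on the geometries optimised at B3LYP-D3(BJ)/def2-SVP; the kind of energy and the medium stay the same throughout: electronic energy, in the gas phase; a barrier means, for both members, the height above the separated molecules; a gap is called only where it is larger than 1.0 kcal/mol.

At B3LYP/def2-SVP, the methylthio member has a barrier of 22.0 kcal/mol and the methyl member one of 20.4 kcal/mol; the gap is 1.6 kcal/mol, and the lower barrier is the methyl member's.

The methylthio member comes to a barrier of 10.3 kcal/mol at B3LYP-D3(BJ)/def2-SVP, the methyl member to one of 9.8 kcal/mol: the two lie 0.5 kcal/mol apart, too close to call.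

Set against B3LYP/def2-SVP, B3LYP-D3(BJ)/def2-SVP moves the methylthio member's barrier by -11.7 kcal/mol and the methyl member's by -10.6 kcal/mol; with its sign, as the methyl member's barrier less the methylthio member's, the gap reads -1.6 kcal/mol and then -0.5 kcal/mol: a move of 1.1 kcal/mol.

For the 319 pairs counted in this class, which 277 reactions make up, by size, the median move is 10.9 kcal/mol for a barrier and 0.9 kcal/mol for a gap, and eight gaps of ten move by 2.1 kcal/mol or less; where the gap is called at B3LYP/def2-SVP, in 210 pairs, the order holds at B3LYP-D3(BJ)/def2-SVP in 143, turns in 3 and is too close to call in 64; this pair is one of those counted.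

When a further pair of the class is taken up, the gap at B3LYP-D3(BJ)/def2-SVP is usually found within 2.1 kcal/mol of the gap at B3LYP/def2-SVP; a barrier by itself moves by 10.9 kcal/mol in the median, at least twice as far as a gap (0.9 kcal/mol); these numbers leave aside how near either level comes to the truth.

Here the gap moves by 1.1 kcal/mol, which is within the allowance of 2.1 kcal/mol; the order of the two is called at B3LYP/def2-SVP and too close to call at B3LYP-D3(BJ)/def2-SVP.

How often such an estimate holds was counted on some computed cases of the class; for further cases it may hold less often.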